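The bonds to be made and broken are read from the labelled atoms of `C[C:2]1=[N+:1]([O-:6])CCC1.CO[C:5]#[C:8]C>>CO[C:5]1=[C:8](C)[O:6][N:1]2CCC[C@:2]21C`. The step drawn here, read from left to right, is a 1,3-dipolar cycloaddition of a nitrone to an alkyne. Two bonds form, C2-C5 and O6-C8, and none is drawn as breaking. The nitrone `C[C:2]1=[N+:1]([O-:6])CCC1` is a five-membered ring in which a double bond joins N1 and C2, while three methylene groups complete the link between these two atoms. C2 carries a methyl group, N1 bears the formal positive charge, and O6, bonded to N1 alone, bears the formal negative charge. The alkyne `C[C:8]#[C:5]OC` has a methoxy group on C5 and a methyl group on C8. The product `CO[C:5]1=[C:8](C)[O:6][N:1]2CCC[C@@:2]12C` is a neutral bicycle with two five-membered rings that share C2-N1, which drops to a single bond. The new ring consists of C2, C5, C8, O6 and N1. C5-C8, a triple bond in the alkyne, is a double bond in this ring, with the methoxy group still on C5 and O6 now on C8 beside its methyl group. C2 is bonded to N1, C5, a methylene group and its methyl group, and is drawn with a defined configuration. Reaction energies are differences between the separate, relaxed molecules of the two sides; the geometries come from B3LYP-D3(BJ)/def2-SVP and stay the same at both levels; electronic energies in the gas phase are used throughout. This step's reaction energy reads -39.7 kcal/mol at B3LYP/def2-SVP and -48.9 kcal/mol at B3LYP-D3(BJ)/def2-SVP: the reaction energy shifts by -9.2 kcal/mol. In this class, with 416 steps counted, the shift has a median of -6.9 kcal/mol, eight of ten from -8.7 kcal/mol to -5.4 kcal/mol; this step, one of those counted, lies under that span. With a further step of this class in hand, take 6.9 kcal/mol off the value at B3LYP/def2-SVP, and the result estimates its reaction energy at B3LYP-D3(BJ)/def2-SVP, with a margin of 1.8 kcal/mol, that span's farthest reach from its median; that margin is on the change of level alone. For this step the rule yields -39.7 kcal/mol less 6.9 kcal/mol, that is -46.6 kcal/mol; the value computed at B3LYP-D3(BJ)/def2-SVP is -48.9 kcal/mol; the difference, 2.3 kcal/mol, is outside the margin.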